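`[CH2:8]=[N+:6]=[N-:9].CO/[CH:2]=[CH:5]/[N+](=O)[O-]>>CO[C@@H:2]1[N:9]=[N:6][CH2:8][C@H:5]1[N+](=O)[O-]`

`[CH2:8]=[N+:6]=[N-:9].CC(C)(C)/[CH:2]=[CH:5]/[N+](=O)[O-]>>CC(C)(C)[C@@H:2]1[N:9]=[N:6][CH2:8][C@H:5]1[N+](=O)[O-]`

Read from left to right, both reactions drawn here are of one class: each is a 1,3-dipolar cycloaddition of a diazo compound to an alkene.

The single change between the two structures is the group on C2, an atom that takes on a new bond in the reaction: the methoxy member has a methoxy group there, joined through its oxygen, and the tert-butyl member has a tert-butyl group, joined through its quaternary carbon. Every other atom in the two drawings is the same. The dipole in each reaction is diazomethane, a chain of three atoms: the methylene carbon C8, the middle nitrogen N6 with a formal positive charge, and the end nitrogen N9 with a formal negative charge. The other molecule is a nitroalkene, with C2 and C5 joined by a double bond drawn trans, and the nitro group on C5. In both members, two bonds form in the same step: C8-C5 is one new bond and N9-C2 is the other. C5-C2 drops to a single bond, and C8-N6 drops to a single bond. No atom leaves either molecule. Each product is a pyrazoline, a five-membered ring running through C2, N9, N6, C8 and C5, with a nitrogen-nitrogen double bond in the ring and the nitro group still on C5.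

Each structure is optimised at B3LYP-D3(BJ)/def2-SVP, and the harmonic frequencies are computed on it at the same level; no lower barrier is named where the two lie within 1.0 kcal/mol; all barriers here come from one level, B3LYP-D3(BJ)/def2-SVP, in the gas phase; the two barriers have the same kind of zero: the separated molecules; the free energies are for 298.15 K, each molecule taken as an ideal gas at 1 atm; the free energy, unlike the electronic energy, counts that two separate molecules give up free motion to reach one saddle point.

For the methoxy member the barrier in electronic energy is 13.7 kcal/mol, for the tert-butyl member it is 9.5 kcal/mol; the gap is 4.2 kcal/mol, and the lower barrier is the tert-butyl member's.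

The methoxy member comes to a barrier of 26.5 kcal/mol in free energy, the tert-butyl member to one of 23.6 kcal/mol; the gap is 2.9 kcal/mol, and the lower barrier is the tert-butyl member's.

The change from electronic energy to free energy moves the methoxy member's barrier by +12.8 kcal/mol and the tert-butyl member's by +14.1 kcal/mol; taken as the tert-butyl member's barrier less the methoxy member's, the gap is -4.2 kcal/mol in electronic energy and -2.9 kcal/mol in free energy, a move of 1.3 kcal/mol.

Over 124 counted pairs, made of 143 reactions of this class, the same change of the kind of energy moves a barrier by 13.7 kcal/mol in the median and a pair's gap by 0.5 kcal/mol, sizes without sign; eight of ten gaps move by 1.0 kcal/mol or less; of the 103 pairs whose gap is called in electronic energy, the order in free energy is the same in 100, the reverse in none and too close to call in 3; the count takes in this pair too.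

Should a further pair of this class come up, the gap in free energy is estimated as the gap in electronic energy, plus or minus 1.0 kcal/mol in eight cases of ten; against a gap's 0.5 kcal/mol, a barrier's own median move is 13.7 kcal/mol: twice as much or more; what is counted is what the change of the kind of energy does to a pair's gap, not the error of the harmonic treatment.

With 1.3 kcal/mol, the move of this pair's gap lies beyond the allowance of 1.0 kcal/mol; the tert-butyl member has the lower barrier in electronic energy and in free energy alike: the order holds.

How often such an estimate holds was counted on some computed cases of the class; for further cases it may hold less often.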